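`O=[C:9]([N:1]=[N+:6]=[N-:5])[C:7]1(c2ccco2)CC1>>[N:5]#[N:6].O=[C:9]=[N:1][C:7]1(c2ccco2)CC1`

`COC[C:7]1([C:9](=O)[N:1]=[N+:6]=[N-:5])CC1>>COC[C:7]1([N:1]=[C:9]=O)CC1.[N:6]#[N:5]`

Each of the two reactions drawn here, read from left to right, is a Curtius rearrangement.

What stays the same in both reactions is the frame: a cyclopropane ring, three carbons in all, and an acyl azide attached to it. In each starting molecule C7 is a ring carbon, bonded to the two other ring carbons, to the carbonyl carbon C9 and to one further group. C9 carries the carbonyl oxygen and the azide chain, in which N1 is the nitrogen bonded to C9, N6 the central nitrogen and N5 the terminal one. In the drawn change, C7-N1 forms, while C7-C9 and N1-N6 break. C9-N1 rises to a double bond, and N5-N6 to a triple bond. The further group on C7 is the one difference between the two reactions. In the 2-furyl member it is a furan ring, attached through the ring carbon next to the furan oxygen. In the methoxymethyl member it is a methylene carbon bearing a methoxy oxygen. Either group stands directly on C7, an atom that takes one new bond and gives up another. Each reaction yields dinitrogen, from N5 and N6, and an isocyanate that keeps the cyclopropane ring and the group in question.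

The energies at both levels rest on the geometries optimised at B3LYP-D3(BJ)/def2-SVP; the two barriers have the same kind of zero: the reactant at its lowest located minimum; all barriers here are electronic energies in the gas phase; no lower barrier is named where the two lie within 1.0 kcal/mol.

At B3LYP-D3(BJ)/def2-SVP one finds a barrier of 38.7 kcal/mol for the 2-furyl member and of 41.2 kcal/mol for the methoxymethyl member; the gap is 2.5 kcal/mol, and the lower barrier is the 2-furyl member's.

The barriers at B3LYP-D3(BJ)/def2-TZVP are 32.5 kcal/mol for the 2-furyl member and 34.8 kcal/mol for the methoxymethyl member: the two lie 2.3 kcal/mol apart, and the 2-furyl member has the lower barrier.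

Going from B3LYP-D3(BJ)/def2-SVP to B3LYP-D3(BJ)/def2-TZVP, the barrier of the 2-furyl member moves by -6.2 kcal/mol, that of the methoxymethyl member by -6.4 kcal/mol; taken as the methoxymethyl member's barrier less the 2-furyl member's, the gap is +2.5 kcal/mol at B3LYP-D3(BJ)/def2-SVP and +2.3 kcal/mol at B3LYP-D3(BJ)/def2-TZVP, a move of 0.2 kcal/mol.

Across 297 counted pairs of 203 reactions in this class, the same change of level moves a barrier by 5.7 kcal/mol in the median and a pair's gap by 0.2 kcal/mol, sizes without sign; eight of ten gaps move by 0.6 kcal/mol or less; 146 of the pairs have a gap that is called at B3LYP-D3(BJ)/def2-SVP: at B3LYP-D3(BJ)/def2-TZVP the order is kept in 129 of these, turned round in none and too close to call in 17; this pair is one of those counted.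

If a further pair of this class is in question, the gap at B3LYP-D3(BJ)/def2-SVP stands for the gap at B3LYP-D3(BJ)/def2-TZVP, give or take 0.6 kcal/mol in eight cases of ten; the barriers themselves move at least twice as far: 5.7 kcal/mol in the median against 0.2 kcal/mol; these numbers are on the change of level alone, not on how true either level is.

With 0.2 kcal/mol, the move of this pair's gap lies within the allowance of 0.6 kcal/mol; the order of the two holds, with the 2-furyl member the lower at B3LYP-D3(BJ)/def2-SVP as at B3LYP-D3(BJ)/def2-TZVP.

How often such an estimate holds was counted on some computed cases of the class; for further cases it may hold less often.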